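What do the structures as drawn say? `C[C:4](=[CH2:3])[C:6](F)=[CH2:2].COC(OC)[CH:8]=[O:5]>>COC(OC)[C@H:8]1[CH2:3][C:4](C)=[C:6](F)[CH2:2][O:5]1`. In the chain of four carbons, C4 carries a methyl group and C6 a fluorine atom, and these two carbons are bonded to each other; C3 and C2 are the methylene ends. In the second molecule, C8 is an aldehyde carbon, double-bonded to O5, and it carries the dimethoxymethyl group.

What has to change? C3-C8 and C2-O5 form, so a ring closes. C4-C6 rises to a double bond. C3-C4 and C6-C2 drop to single bonds, and C8-O5 drops to a single bond. The step drawn here, read from left to right, is a hetero-Diels-Alder reaction of a diene with a heterodienophile.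

Which structures carry the energies? The saddle point and the minima on both sides were optimised at B3LYP-D3(BJ)/def2-SVP in gas phase. At the saddle point the reacting atoms form a ring of six atoms, in the exo arrangement with dimethoxymethyl as the reference group. Every other level is a single point on those geometries. Two questions stay open. How high is the barrier at each level? How far does each level stand from the geometry's own?

Here the level is B3LYP-D3(BJ)/def2-SVP in the gas phase, energies are told in electronic energy and a barrier is measured from the separated molecules, save where something else is named. The calculation starts from a 16.7 kcal/mol barrier in electronic energy above the separated molecules at B3LYP-D3(BJ)/def2-SVP in the gas phase. Does a second basis set on the same functional alter the count? The calculation arrives at a 21.9 kcal/mol barrier in electronic energy above the separated molecules at B3LYP-D3(BJ)/def2-TZVP//B3LYP-D3(BJ)/def2-SVP in the gas phase. Keeping the first basis set and taking another functional brings a 14.8 kcal/mol barrier in electronic energy above the separated molecules at PBE0-D3(BJ)/def2-SVP//B3LYP-D3(BJ)/def2-SVP in the gas phase. A further functional with a basis set of its own brings a 19.2 kcal/mol barrier in electronic energy above the separated molecules at M06-2X/6-31G(d)//B3LYP-D3(BJ)/def2-SVP in the gas phase. The remaining two levels share a basis set, and they give a 23.9 kcal/mol barrier in electronic energy above the separated molecules at ωB97M-V/def2-TZVP//B3LYP-D3(BJ)/def2-SVP in the gas phase and a 25.2 kcal/mol barrier in electronic energy above the separated molecules at ωB97X-D/def2-TZVP//B3LYP-D3(BJ)/def2-SVP in the gas phase.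

What separates the two ends of the path? The same sequence of levels opens with a reaction energy of -31.5 kcal/mol in electronic energy between the separate, relaxed molecules of the two sides at B3LYP-D3(BJ)/def2-SVP in the gas phase, and next stands a reaction energy of -23.1 kcal/mol in electronic energy between the separate, relaxed molecules of the two sides at B3LYP-D3(BJ)/def2-TZVP//B3LYP-D3(BJ)/def2-SVP in the gas phase. Then come a reaction energy of -40.3 kcal/mol in electronic energy between the separate, relaxed molecules of the two sides at PBE0-D3(BJ)/def2-SVP//B3LYP-D3(BJ)/def2-SVP in the gas phase and a reaction energy of -36.8 kcal/mol in electronic energy between the separate, relaxed molecules of the two sides at M06-2X/6-31G(d)//B3LYP-D3(BJ)/def2-SVP in the gas phase. The sequence closes with a reaction energy of -30.5 kcal/mol in electronic energy between the separate, relaxed molecules of the two sides at ωB97M-V/def2-TZVP//B3LYP-D3(BJ)/def2-SVP in the gas phase and a reaction energy of -29.3 kcal/mol in electronic energy between the separate, relaxed molecules of the two sides at ωB97X-D/def2-TZVP//B3LYP-D3(BJ)/def2-SVP in the gas phase.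

Now the second question, on the barrier, level by level. Take the basis set first: going from B3LYP-D3(BJ)/def2-SVP to B3LYP-D3(BJ)/def2-TZVP//B3LYP-D3(BJ)/def2-SVP, in electronic energy in the gas phase, raises the barrier, counted from the separated molecules, by 5.2 kcal/mol. With the basis set held, going from B3LYP-D3(BJ)/def2-SVP to PBE0-D3(BJ)/def2-SVP//B3LYP-D3(BJ)/def2-SVP, in electronic energy in the gas phase, lowers the barrier, counted from the separated molecules, by 1.9 kcal/mol. For the next level, going from B3LYP-D3(BJ)/def2-SVP to M06-2X/6-31G(d)//B3LYP-D3(BJ)/def2-SVP, in electronic energy in the gas phase, raises the barrier, counted from the separated molecules, by 2.5 kcal/mol. Two levels remain: going from B3LYP-D3(BJ)/def2-SVP to ωB97M-V/def2-TZVP//B3LYP-D3(BJ)/def2-SVP, in electronic energy in the gas phase, raises the barrier, counted from the separated molecules, by 7.2 kcal/mol, and going from B3LYP-D3(BJ)/def2-SVP to ωB97X-D/def2-TZVP//B3LYP-D3(BJ)/def2-SVP, in electronic energy in the gas phase, raises the barrier, counted from the separated molecules, by 8.5 kcal/mol.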